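The bonds to be made in `C[CH:1]=[N+:7]=[N-:9].C1CC[C:2](=[S:3])CC1>>C[C@H:1]1[N:7]=[N:9][C:2]2(CCCCC2)[S:3]1` are C1-S3 and N9-C2, and no link between two atoms is lost outright.

The step drawn here, read from left to right, is a 1,3-dipolar cycloaddition of a diazo compound to a thiocarbonyl group.

Two molecules stand on the left. One is diazoethane, `C[CH:1]=[N+:7]=[N-:9]`: a chain of C1, N7 and N9, with a formal positive charge on N7 and a formal negative charge on N9. C1 bears a methyl group and one hydrogen. The other is cyclohexanethione, `[S:3]=[C:2]1CCCCC1`, a six-membered carbon ring in which C2 holds S3 by a double bond and has two ring methylene groups as its neighbours. One molecule stands on the right, `C[C@H:1]1[N:7]=[N:9][C:2]2(CCCCC2)[S:3]1`, and it carries no formal charges. Its new ring has five atoms, in the order C1, N7, N9, C2, S3, and a double bond joins N7 and N9. C1-N7 drops to a single bond. S3-C2 drops to a single bond. C2 belongs to two rings in the product, the five-membered ring and the six-membered carbon ring, and it bears no hydrogen. C1 carries S3, N7, the methyl group and its hydrogen, and the drawing gives this centre one defined configuration.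

The comparison is of electronic energies in the gas phase; by reaction energy is meant the difference between the separate, relaxed molecules of the two sides; both levels are run on one set of geometries, from B3LYP-D3(BJ)/def2-SVP. At M06-2X/def2-TZVP this step's reaction energy is -36.7 kcal/mol; at ωB97M-V/def2-TZVP it is -39.9 kcal/mol; the shift is -3.2 kcal/mol. For this class (71 counted steps), the shift has a median of -3.3 kcal/mol, eight of ten from -4.0 kcal/mol to -2.6 kcal/mol; among those counted, this step lies inside that span. For a further step in this class, its reaction energy at M06-2X/def2-TZVP less 3.3 kcal/mol stands for the one at ωB97M-V/def2-TZVP, give or take 0.7 kcal/mol, that span's farthest reach from its median; the margin tells how well the one level can stand in for the other in this class, not how accurate either is. On this step: -36.7 kcal/mol less 3.3 kcal/mol gives -40.0 kcal/mol; at ωB97M-V/def2-TZVP the calculation gives -39.9 kcal/mol, 0.1 kcal/mol away, inside the margin.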